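I start at the reactant end, with two separate molecules and every bond as drawn. The step is `CC(=O)O[c:3]1nc[cH:7][n:6][n:9]1.c1cc(C[C:8]#[CH:2])co1>>CC(=O)O[c:3]1nc[cH:7][c:8](Cc2ccoc2)[cH:2]1.[N:6]#[N:9]`.

Take the left partner, `CC(=O)O[c:3]1nc[cH:7][n:6][n:9]1`. It is a six-membered ring with three nitrogen atoms and three carbon atoms. N6 and N9 are neighbours. C3 is bonded to N9 and carries the ester group. C7 is bonded to N6 and carries a hydrogen. Now the right partner, `[CH:2]#[C:8]Cc1ccoc1`. It has a terminal triple bond between C8 and C2. C2 carries a hydrogen. C8 carries a methylene group, and that methylene links to a five-membered ring with one oxygen.

Then the right side. The molecule `CC(=O)O[c:3]1[cH:2][c:8](Cc2ccoc2)[cH:7]cn1` has a six-membered ring with one nitrogen. That ring runs through C3, C2, C8 and C7. The ester group stays on C3. The methylene group stays on C8. N6 and N9 have left as `N#N`.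

I write down the bookkeeping. C3-C2 forms and C7-C8 forms. C3-N9 breaks and N6-C7 breaks. Two bonds form and two break.

The step drawn here, read from left to right, is a Diels-Alder reaction of a triazine or pyridazine with an alkyne in which dinitrogen leaves in the same kinetic step. From the saddle point the path followed at this level leads down to the aromatic ring and dinitrogen; at the bicyclic adduct's geometry, far below the saddle point, it crosses a nearly flat shelf, falling only a little, without stopping at a minimum: on this path cycloaddition and loss of dinitrogen are one step.

Two things remain open for me: where the transition state lies, and how the four bonds are timed against each other. I fix the terms now. What follows is electronic energy at B3LYP-D3(BJ)/def2-SVP in the gas phase, with each barrier counted from the complex of the two partners, wherever nothing else is named. By bond order is meant the Wiberg bond order in the IAO basis, by charge the IAO charge.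

I begin with four pairs of atoms: C3 with C2, C7 with C8, then C3 with N9 and N6 with C7. Once 2% of the stretch of the path in which the bonds change lies behind, the electronic energy at B3LYP-D3(BJ)/def2-SVP in the gas phase has come to 19.1 kcal/mol above the complex of the two partners; C3-C2 measures 2.46 Å (bond order 0.09), C7-C8 measures 2.52 Å (0.08), C3-N9 measures 1.34 Å (1.35), N6-C7 measures 1.34 Å (1.43).

Where does the transition state lie? 13% of the stretch of the path in which the bonds change lies before the transition state. The saddle point costs a barrier of 28.0 kcal/mol at B3LYP-D3(BJ)/def2-SVP in the gas phase, in electronic energy, above the complex of the two partners. Beside that I set a barrier of 29.3 kcal/mol at ωB97M-V/def2-TZVP//B3LYP-D3(BJ)/def2-SVP in the gas phase, in electronic energy, above the complex of the two partners.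

How far have the four bonds moved there? At the transition state the four forming and breaking bonds stand, on average, at 20% of their change in bond order; under 40% counts as early and over 60% as late, so it is early; the per cent of the stretch measures something else, the place on the way.

I keep walking the path. The path runs in two stages through a single transition state, with no minimum between them.

Do C3-C2 and C7-C8 change together or one after the other? Along the path C3-C2 and C7-C8 change together.

And the pair C3-N9 and N6-C7? Along the path N6-C7 and C3-N9 change together.

Which pair moves ahead of the other? Along the path C3-C2 changes before C3-N9, and along the path C7-C8 changes before N6-C7. I pin that down to places on the path. C3-C2 is half changed at 21% of the stretch of the path in which the bonds change, and C3-N9 is half changed at 75% of that stretch.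

I go to C3-N9 and N6-C7 once more, with C3-C2 and C7-C8 beside them. Once 75% of the stretch of the path in which the bonds change lies behind, the electronic energy at B3LYP-D3(BJ)/def2-SVP in the gas phase has come to 21.9 kcal/mol below the complex of the two partners; C3-C2 measures 1.49 Å (bond order 1.03), C7-C8 measures 1.49 Å (1.04), C3-N9 measures 1.67 Å (0.72), N6-C7 measures 1.66 Å (0.75). From the point at 75% of that stretch the energy has 71.7 kcal/mol yet to fall to the minimum at the product end of the path. For the whole step the calculation gives a -93.6 kcal/mol reaction energy at B3LYP-D3(BJ)/def2-SVP in the gas phase, in electronic energy, between the minima at the two ends of the path.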